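`C[CH:4]=[O:8].C/[N:7]=[CH:6]/C`

The ring of atoms in which the bonds change has four members at the saddle point, C4, O8, C6 and N7, and the step as drawn is `C[CH:4]=[O:8].C/[N:7]=[CH:6]/C>>C[N:7]1[CH:4](C)[O:8][CH:6]1C`. The steps classed with this one are steps that start from two molecules, taken from a public data set and computed anew; they share one pattern of bonds with it: a carbon-nitrogen bond forms, a carbon-oxygen bond forms, a carbon-nitrogen double bond becomes a single bond and a carbon-oxygen double bond becomes a single bond. For the class it counts which bonds change and which of them share an atom, nothing else in the molecules; no member has more than 9 non-hydrogen atoms.

Note to self, who brings what. One molecule is acetaldehyde, `C[CH:4]=[O:8]`: C4 carries a methyl group and one hydrogen and is double-bonded to O8, and O8 has no other substituent. The other molecule is an imine, `C/[CH:6]=[N:7]/C`: C6 carries a methyl group and one hydrogen and is double-bonded to N7, and N7 carries a methyl group of its own. Neither molecule has a formal charge as drawn. Each double bond supplies one carbon and one heteroatom to the ring. N7-C4 forms, joining the imine nitrogen to the aldehyde carbon. C6-O8 forms, joining the imine carbon to the aldehyde oxygen. C4-O8 drops to a single bond. C6-N7 drops to a single bond. The product, `C[CH:6]1[O:8][CH:4](C)[N:7]1C`, is a four-membered ring in which nitrogen and oxygen are separated by a carbon on either side. C4 and C6 now each bear a methyl group, a hydrogen, N7 and O8, N7 bears its methyl group and two ring carbons, and O8 bears two ring carbons.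

One level throughout, B3LYP-D3(BJ)/def2-SVP, geometries and harmonic frequencies included; 298.15 K, ideal gases at 1 atm each; in this class two molecules meet at the saddle point; each barrier is taken from the separated molecules. A free energy of activation holds more than the electronic barrier: the changes in zero-point energy and thermal enthalpy, and the entropy change times minus the temperature. This step's barrier: 40.7 kcal/mol in electronic energy, 55.3 kcal/mol in free energy; the correction is +14.6 kcal/mol. Two molecules become one unit at the saddle point, so free motion turns into vibration: the entropy term alone comes to +13.3 kcal/mol. Four in five of 46 counted steps of the class show a correction from +12.8 kcal/mol to +15.1 kcal/mol, median +14.1 kcal/mol; this step's correction lies inside that range. On a further step of the class add 14.1 kcal/mol to the electronic barrier and keep a margin of 1.3 kcal/mol: that held in at least four of five counted steps. Here: 54.8 kcal/mol by the sum, 55.3 kcal/mol by the calculation: 0.5 kcal/mol apart, inside the margin.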